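Student: Here is a tetrazole with a methyl group and a biaryl group on it; what does the drawing of this step tell me, and what margin do I keep on a further step of its class?

Tutor: The groups on the reacting atoms can be read straight off the drawing, `C[n:9]1[n:2][n:5][c:3](-c2ccccc2-c2ccncc2)[n:8]1>>C[N-:9][N+:8]#[C:3]c1ccccc1-c1ccncc1.[N:2]#[N:5]`. As drawn, from left to right, this step is a loss of dinitrogen from a 2-substituted tetrazole to a nitrile imine. On the left stands one molecule, with no formal charge drawn on it. Its tetrazole is a five-membered ring of four nitrogens and one carbon. By the labels, N9 is joined to N2, N2 to N5, N5 to C3, C3 to N8, and N8 back to N9. N9 carries the methyl group and has N2 and N8 as its ring neighbours. C3 carries a phenyl ring, and the phenyl carbon next to the point of attachment bears a pyridine ring, joined through the carbon opposite the pyridine nitrogen. N2, N5 and N8 bear no substituent.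

On the right stand two molecules. One is dinitrogen, N2 and N5 joined by a triple bond. The other is the nitrile imine, an open chain: the methyl group stands on N9, N9 is joined to N8, N8 is joined to C3 by a triple bond, and C3 bears the biaryl group. N9 is drawn with a negative formal charge and N8 with a positive one.

Two bonds break, C3-N5 and N9-N2, and they are the two ring bonds that hold the N2 and N5 pair to the rest of the ring. No new bond joins two atoms that stand apart on the left.

Both levels are run on one set of geometries, from B3LYP-D3(BJ)/def2-SVP; by reaction energy is meant the difference between the separate, relaxed molecules of the two sides; the energies are electronic, in the gas phase. From M06-2X/def2-TZVP to ωB97M-V/def2-TZVP this step's reaction energy goes from 21.4 kcal/mol to 25.3 kcal/mol; the shift is +3.9 kcal/mol. Within the class, over 274 counted steps, shifts run from +3.0 kcal/mol to +5.4 kcal/mol in eight cases of ten, with a median of +3.6 kcal/mol; this step is among those counted and lies inside that span. For a further step in this class, the estimate of the reaction energy at ωB97M-V/def2-TZVP is the value at M06-2X/def2-TZVP plus 3.6 kcal/mol, give or take 1.8 kcal/mol, that span's farthest reach from its median; such a margin covers the move from one level to the other and says nothing of the error left at the second. This step by the rule: 21.4 kcal/mol plus 3.6 kcal/mol comes to 25.0 kcal/mol; the value computed at ωB97M-V/def2-TZVP is 25.3 kcal/mol, a gap of 0.3 kcal/mol, inside the margin.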